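The forecaster saw the structures, the bonds that change, the level and the medium, and it saw no number of the calculation. The reaction as drawn is `CC(=O)N(C)[C:1]1=[CH:9][N:5](C)[C:7](=[O:2])[C:8]1=O>>CC(=O)N(C)[C:1](/[CH:9]=[N:5]/C)=[C:8]=O.[C-:7]#[O+:2]`. The step drawn here, read from left to right, is a loss of carbon monoxide from a pyrrole-2,3-dione to an imidoylketene.

What can be read off the drawing? The ring has five atoms: C1, C9, N5, C7 and C8. N5 bears a methyl group, and C7 and C8 each bear a carbonyl oxygen, the one on C7 being O2. N5-C7 and C7-C8 break, so C7 leaves with O2 as carbon monoxide. On the right side, C8 stands double-bonded to C1 and to its oxygen, C9 stands double-bonded to N5, C1-C9 has dropped to a single bond, and C7-O2 has risen to a triple bond.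

How far should each bond stretch? The forecaster reasoned that C7-C8 joined two carbonyl carbons and was weakened by dipole repulsion between them. It expected this bond to stretch strongly at the transition state. The forecaster reasoned that N5-C7 was an amide bond that resisted stretching. It expected only a moderate stretch there.

How high should the climb be? The forecaster reasoned that an amide bond had to be given up and a ketene built, and it guessed a figure for the barrier from that.

What should the transition state look like? The forecaster pictured one bond largely broken and the other only partly. It expected product-like conjugation to be just emerging. The forecaster concluded that the transition state should sit in the middle of the path.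

Now the calculation, and first the shape of the route. The path has a single stage. Its saddle point has a single imaginary frequency of 181i cm-1. Of the stretching of the two breaking bonds in the imaginary mode, N5-C7 makes up 42%, and of the stretching of the two breaking bonds in the imaginary mode, C7-C8 makes up 58%.

What are the lengths of the two breaking bonds? For the bond to the ring nitrogen, the calculation has N5-C7 at 1.39 Å at the reactant end of the path and N5-C7 at 2.16 Å at the transition state. The forecast of 1.75 Å for N5-C7 is 0.41 Å shorter than the calculated value. The bond between the two carbonyl carbons comes out with C7-C8 at 1.57 Å at the reactant end of the path and C7-C8 at 2.21 Å at the transition state. The forecast of 2.15 Å for C7-C8 is 0.06 Å shorter than the calculated value and counts as a hit.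

What does the step cost? Unless something else is named, an energy here is an electronic energy at ωB97M-V/def2-TZVP on geometries from B3LYP-D3(BJ)/def2-SVP in the gas phase and a barrier is counted from the reactant at its lowest located minimum. The computed step carries a reaction energy of 30.7 kcal/mol between the separate, relaxed molecules of the two sides, in electronic energy at ωB97M-V/def2-TZVP//B3LYP-D3(BJ)/def2-SVP in the gas phase. In the calculation the step has a barrier that comes to 42.8 kcal/mol above the reactant at its lowest located minimum, in electronic energy at ωB97M-V/def2-TZVP//B3LYP-D3(BJ)/def2-SVP in the gas phase. The blind forecast of 37.0 kcal/mol for the barrier in electronic energy above the reactant at its lowest located minimum at ωB97M-V/def2-TZVP//B3LYP-D3(BJ)/def2-SVP in the gas phase lies 5.8 kcal/mol under the calculated value.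

Where on the path does the transition state stand? Charges are IAO charges and bond orders are Wiberg bond orders in the IAO basis, at B3LYP-D3(BJ)/def2-SVP. Among the charges stand 0.38 e on C7 at the reactant end of the path and 0.21 e on C7 at the transition state. Beside them stand 0.30 e on C8 at the reactant end of the path and 0.41 e on C8 at the transition state. The bonds around the departing carbon show an N5-C9 bond order of 1.75, a C7-O2 bond order of 2.37 and a C8-C1 bond order of 1.44. For the two breaking bonds, the bond order of N5-C7 at the transition state, 0.27, and that of C7-C8, 0.27, are about the same. N5-C7 stands at 78% of its change in bond order at the transition state, and C7-C8 stands at 68% of its change in bond order. On average the two breaking bonds stand at 73% of their change in bond order, with a synchronicity of 0.94 at the transition state. The blind forecast that the transition state would be central does not hold: the transition state is late.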